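`[BH3-:7][NH3+:3].CCC[N:4]=[C:1](C)C>>[BH2:7][NH2:3].CCC[NH:4][CH:1](C)C`

`[BH3-:7][NH3+:3].C[C:1](C)=[N:4]c1cccc(F)c1>>[BH2:7][NH2:3].C[CH:1](C)[NH:4]c1cccc(F)c1`

Each of the two reactions drawn here, read from left to right, is a transfer of two hydrogens from an amine borane to an imine.

Notes for later. Same in the propyl member and the 3-fluorophenyl member: the amine borane, boron B7 joined to nitrogen N3, formally negative on B7 and positive on N3, and an imine whose carbon C1 carries two methyl groups and is double-bonded to N4. The bond changes are shared too. Two bonds form, H3-N4 and H7-C1, and two break, H3-N3 and B7-H7: the hydrogen H3 goes from N3 to N4, the hydrogen H7 from B7 to C1. C1-N4 drops to a single bond.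

The one thing changed is the group on N4. In the propyl member it is a straight three-carbon chain bonded through its end carbon; in the 3-fluorophenyl member it is a benzene ring bonded through one ring carbon, with fluorine at ring position three counted from that carbon. Either way the group stands directly on N4, an atom that gains a bond, and one atom away from C1.

Products: a neutral aminoborane, with B7 still on N3 and two hydrogens left on each, and a secondary amine, where N4 holds the former H3, the group and C1, and C1 holds the former H7 and the two methyl groups.

Both members' barriers are counted from the separated molecules; the level and the medium stay the same throughout: B3LYP-D3(BJ)/def2-SVP, in the gas phase; at 1.0 kcal/mol or less a gap counts as too close to call; each structure is optimised at B3LYP-D3(BJ)/def2-SVP, and the harmonic frequencies are computed on it at the same level; 298.15 K and 1 atm, ideal gas, are the conditions of the free energies; two freely moving molecules have become one body at the saddle point, which trades translation and rotation for vibration, and the free energy counts this trade where the electronic energy does not.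

In electronic energy the barrier is 3.8 kcal/mol for the propyl member and 5.3 kcal/mol for the 3-fluorophenyl member: the two lie 1.5 kcal/mol apart, and the propyl member has the lower barrier.

The propyl member comes to a barrier of 14.3 kcal/mol in free energy, the 3-fluorophenyl member to one of 16.6 kcal/mol; between the two lies a gap of 2.3 kcal/mol, the propyl member being the lower.

From electronic energy to free energy the propyl member's barrier moves by +10.5 kcal/mol and the 3-fluorophenyl member's by +11.3 kcal/mol; with its sign, as the 3-fluorophenyl member's barrier less the propyl member's, the gap reads +1.5 kcal/mol and then +2.3 kcal/mol: a move of 0.8 kcal/mol.

For the 78 pairs counted in this class, which 80 reactions make up, a barrier's move has a median size of 10.5 kcal/mol, a gap's move one of 0.6 kcal/mol, and eight of ten gaps move by no more than 1.1 kcal/mol; 46 of the pairs have a gap that is called in electronic energy: in free energy the order is kept in 34 of these, turned round in none and too close to call in 12; the count takes in this pair too.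

Where a further pair of the class comes in, the gap in free energy is estimated as the gap in electronic energy, plus or minus 1.1 kcal/mol in eight cases of ten; a single barrier is another matter: its median move, 10.5 kcal/mol, is at least twice the gap's, 0.6 kcal/mol; these numbers are on the change of the kind of energy alone, not on how true the harmonic treatment is.

This pair's gap moves by 0.8 kcal/mol, within the allowance of 1.1 kcal/mol; the order of the two holds, with the propyl member the lower in electronic energy as in free energy.

How often such an estimate holds was counted on some computed cases of the class; for further cases it may hold less often.

Outside that comparison, on the same geometries, the more reliable ωB97M-V/def2-TZVP gives electronic barriers of 11.1 kcal/mol for the propyl member and 12.6 kcal/mol for the 3-fluorophenyl member.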